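Take the reaction as drawn, and look straight away for the groups on or next to the reacting atoms: `Br[C:5]([CH:8]=[CH2:7])=[CH2:2].COC(=O)[CH:6]=[CH2:4]>>COC(=O)[C@@H:6]1[CH2:2][C:5](Br)=[CH:8][CH2:7][CH2:4]1`. As drawn, from left to right, this step is a Diels-Alder reaction.

What stands on the left? One molecule, `[CH2:7]=[CH:8][C:5](=[CH2:2])Br`, is a chain of four carbons with the double bonds C5-C2 and C7-C8, linked by the single bond C8-C5. A bromine atom sits on C5, an inner carbon of that chain, right next to the methylene end C2. The other end, C7, is a methylene too, and C8 carries one hydrogen. The other molecule, `[CH2:4]=[CH:6]C(=O)OC`, has the double bond C4-C6. There you find a methylene end at C4 and a methyl ester group on C6, which also carries one hydrogen.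

And on the right? The product, `COC(=O)[C@H:6]1[CH2:4][CH2:7][CH:8]=[C:5](Br)[CH2:2]1`, is a cyclohexene, a ring of six carbons. Which bonds are new? You draw two of them, C7-C4 and C2-C6. Which bonds are gone? None is lost outright: C5-C2, C7-C8 and C4-C6 each drops to a single bond, and C8-C5 rises to a double bond. In the product, C6 is a stereocentre, bonded to C2, C4, the ester group and its hydrogen.

A reaction energy is the difference between the separate, relaxed molecules of the two sides; the two levels differ in how the energy is computed, not in the structures: the geometries are those of B3LYP-D3(BJ)/def2-SVP; the comparison is of electronic energies in the gas phase. For this step the calculation gives a reaction energy of -48.4 kcal/mol at B3LYP-D3(BJ)/def2-SVP and of -40.0 kcal/mol at B3LYP-D3(BJ)/def2-TZVP; that is a shift of +8.4 kcal/mol. In this class, with 4,069 steps counted, the median shift is +7.6 kcal/mol, with eight of ten between +5.0 kcal/mol and +8.9 kcal/mol; this step, one of those counted, lies inside that span. With a further step of this class in hand, add 7.6 kcal/mol to its reaction energy at B3LYP-D3(BJ)/def2-SVP to estimate the one at B3LYP-D3(BJ)/def2-TZVP, allowing 2.6 kcal/mol, that span's farthest reach from its median; the margin is on the shift between the two levels alone, not on how accurate either level is. Worked on this step, -48.4 kcal/mol plus 7.6 kcal/mol makes -40.8 kcal/mol, against -40.0 kcal/mol at B3LYP-D3(BJ)/def2-TZVP, a gap of 0.8 kcal/mol, inside the margin.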